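I start with the bonds that form and break in this step: `[Rh+2:5]<-1<-2<-3<-4([O:1]C(=[O:2])C)(<-[n:4]5c(-c6cccc(C)[cH:3]6)ccc6c5nc(cc6)C)<-[c-]5(C)[c]4(C)[c]3(C)[c]1(C)[c]52C>>[Rh+2:5]<-1<-2<-3<-4<-5(<-[c-]6(C)[c]1(C)[c]4(C)[c]3(C)[c]26C)([c:3]1c(C)cccc1-c1ccc2ccc(C)nc2[n:4]15)<-[O:1]=C([OH:2])C` By the drawing, Rh5-C3 and H3-O2 form, and C3-H3 breaks. The step is a metalation of an aromatic carbon by rhodium, with the proton passed to a bound carboxylate. In the starting complex Rh5 carries pentamethylcyclopentadienyl and acetate. A neural network potential named OrbMol v2 gave both energies and geometries. N4, a ring nitrogen of the naphthyridine, also sits on Rh5. That naphthyridine has a methyl on its outer ring. The aryl on the carbon beside N4 holds C3, with a methyl on the neighbouring carbon. O1 holds the metal, and O2 is the free carbonyl oxygen of the acetate. H3 travels inside a ring of Rh5, C3, H3, O2, the acetate carbon and O1. It is not drawn, but at the start C3 is in contact with Rh5. Opening the carboxylate chelate comes before this step and is not in the barrier. The complex is a singly charged cation, computed without a counterion.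

The forecaster had the drawing, the type of step and a note on the start, and no number. It read the step as a ring-shaped, ambiphilic hydrogen transfer, in which the cationic, electron-poor rhodium drew density from the C3-H3 bond while O2 took the proton. With C3 already touching Rh5, it judged the start a pre-organised, weakly agostic minimum with most of the approach cost paid, which favoured a moderate barrier. Crowding pushed the estimate up: the methyl beside C3 had to press toward the bulky ring on the metal as the aryl turned into the plane of the forming metallacycle, the methyl-bearing naphthyridine sat near the acetate and the ring methyls, and the aryl-to-heterocycle twist had to flatten. The electron-rich ring and the donor nitrogen, it reasoned, slightly reduced the metal's electrophilicity yet supported the new rhodium-carbon bond. For the product it weighed a rhodium-aryl bond against the lost rhodium-oxygen bond to an anionic acetate, with acetic acid left on the metal through O1, and it judged the step mildly uphill, given lost charge stabilisation in a gas-phase cation and methyl strain in the metallacycle. It placed the saddle fairly late at carbon, with the bond between Rh5 and C3 almost formed, C3-H3 well stretched and the proton about shared.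

Now I turn to the calculation. OrbMol v2 imitates ωB97M-V/def2-TZVPD, and a small network taught at this level on like steps corrected its electronic energies. I take the energies first. The measure is gas-phase electronic energy, from the starting form. The step costs a climb of 8.6 kcal/mol to the saddle point. The path started from a single starting conformer. The forecast of 14.0 kcal/mol for the barrier ended up 5.4 kcal/mol too high. Zero-point energy is missing from the electronic energies, while a hydrogen moves in this step. Counted from the start, the final form is 5.6 kcal/mol lower. The forecast of 5.0 kcal/mol for end minus start was 10.6 kcal/mol too high. The final form then faces 14.2 kcal/mol for the reverse step.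

Next I go to the geometry. At the saddle point Rh5-C3 comes to 2.21 Å; it is 2.57 Å before the step and 2.05 Å after the step. For Rh5-C3 at the transition state the forecast was 2.19 Å, 0.02 Å too short. C3-H3 runs from 1.09 Å before the step to 1.34 Å at the saddle point. The forecast of 1.36 Å for C3-H3 in the transition state came out 0.02 Å too long. Then I follow the hydrogen. At the transition state H3-O2 is 1.30 Å, after the step 0.98 Å. The angle C3-H3-O2 measures 167° in the transition structure. I check the bonds that stay on the metal. Rh5-O1 is 2.05 Å before the step, 2.11 Å in the transition structure and 2.17 Å after the step. Rh5-N4 moves from 2.13 Å before the step to 2.11 Å at the transition state and to 2.09 Å after the step. Last come the angles at Rh5. The angle O1-Rh5-C3 is 99° at the saddle point. The angle N4-Rh5-C3 passes from 76° in the transition state to 78° after the step. The remaining steps of the cycle were left out.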